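We begin at the board with what the forecaster could see: the structures, the bonds that change and the question asked, and no number from any calculation. We draw the step as `[cH:5]1[cH:2][cH:3][n:6][n:9][cH:4]1.CCS[CH:10]=[CH2:7]>>CCS[C@@H:10]1[C@@H:4]2[CH:5]=[CH:2][C@@H:3]([N:6]=[N:9]2)[CH2:7]1`. As drawn, from left to right, this step is a Diels-Alder reaction of an azine with an alkene. Partner A is `[cH:5]1[cH:2][cH:3][n:6][n:9][cH:4]1`, which bears C2, C3, C4, C5, N6 and N9, and partner B is `[CH2:7]=[CH:10]SCC`, which bears C7 and C10.

Reading the drawing, partner A is a ring of six atoms with N6 and N9 side by side, C3 joined to N6 and C4 joined to N9. Partner B carries the ethylthio group on C10, and C7 is its methylene end. Two bonds form, C3-C7 and C4-C10, so C7 and C10 come to bridge C3 and C4. In the product C7-C10 drops to a single bond, while N6-N9 and C5-C2 are drawn as double bonds.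

The forecaster reasoned that N6 and N9 drained electron density from the ring carbons, above all from C3 and C4. It reasoned that the sulfur lone pair pushed density onto C7. The forecaster concluded that charge should flow from C7 into C3. C10 was thought to carry positive character next to the sulfur and to trail. The forecaster expected a transition state with C3-C7 the shorter of the two and C4-C10 still long. The forecaster judged that the uneven progress of C3-C7 and C4-C10 and a ring only partly changed should put the transition state in the middle of the reaction coordinate.

On the height of the climb, the forecaster reasoned that the ring had to give up its aromatic stabilization on the way up. It thought a ring with only two nitrogens far less eager to do that than rings richer in nitrogen. The ethylthio group should help by raising the donor level of the alkene. The forecaster assumed a free energy penalty for bringing two molecules together. It guessed one figure for the barrier from these items, and it guessed a length for each forming bond.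

Now we open the calculation. Barriers are counted from the separated molecules; unless something else is named they are given in free energy (low modes after Grimme, 1 atm), in the gas phase, at ωB97M-V/def2-TZVP//B3LYP-D3(BJ)/def2-SVP. Let us split the climb into what it takes to distort each partner and what passes between them. The 26.0 kcal/mol of electronic energy to distort partner A, the 13.6 kcal/mol of electronic energy to distort partner B and the electronic interaction energy of -17.6 kcal/mol between them add up to the barrier of 22.0 kcal/mol in electronic energy above the separated molecules at B3LYP-D3(BJ)/def2-SVP in the gas phase. The calculation gives a barrier of 40.6 kcal/mol in free energy (low modes after Grimme, 1 atm) above the separated molecules at ωB97M-V/def2-TZVP//B3LYP-D3(BJ)/def2-SVP in the gas phase. The blind forecast of 32.0 kcal/mol for the barrier in free energy (low modes after Grimme, 1 atm) above the separated molecules at ωB97M-V/def2-TZVP//B3LYP-D3(BJ)/def2-SVP in the gas phase lies 8.6 kcal/mol under the calculated value.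

Now to the saddle point itself. The optimised structure has a single imaginary frequency of 541i cm-1, and the path runs in one stage. On the board we mark a C3-C7 distance of 1.97 Å at the transition state. The forecast of 2.10 Å for C3-C7 is 0.13 Å longer than the calculated value and counts as a hit. At the other end of the bridge we mark a C4-C10 distance of 2.31 Å. The forecast of 2.55 Å for C4-C10 is 0.24 Å longer than the calculated value. C3-C7 makes up 69% of the stretching of the two forming bonds in the imaginary mode, and C4-C10 makes up 31% of the stretching of the two forming bonds in the imaginary mode. The product gives us a reference in a C3-C7 distance of 1.56 Å at the product end of the path and a C4-C10 distance of 1.56 Å. The balance of the whole step comes out as a 5.6 kcal/mol reaction energy in free energy (low modes after Grimme, 1 atm) between the separate, relaxed molecules of the two sides at ωB97M-V/def2-TZVP//B3LYP-D3(BJ)/def2-SVP in the gas phase.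

Back at the saddle point, we ask what the other bonds are doing. The charges are IAO charges and the bond orders are of Wiberg's kind, in the IAO basis, at B3LYP-D3(BJ)/def2-SVP. Inside the ring we mark N6-N9 with a bond order of 1.65 at the transition state and C5-C2 with a bond order of 1.62. The bonds to nitrogen in the ring show C3-N6 with a bond order of 1.17 and N9-C4 with a bond order of 1.25. On the carbon side of the ring we write C2-C3 with a bond order of 1.20 and C5-C4 with a bond order of 1.25. Partner B shows C7-C10 with a bond order of 1.41.

What about charge and the orbitals? Partner B has given up 0.11 e of charge at the transition state, and partner A has taken up 0.11 e of charge at the transition state. On the orbital side we note the HOMO of partner B at -5.8 eV at B3LYP-D3(BJ)/def2-SVP and the LUMO of partner A at -1.6 eV at B3LYP-D3(BJ)/def2-SVP. The gap from the HOMO of partner A to the LUMO of partner B at B3LYP-D3(BJ)/def2-SVP, 6.4 eV, is larger than the gap from the HOMO of partner B to the LUMO of partner A at B3LYP-D3(BJ)/def2-SVP, 4.2 eV.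

How far have the two new bonds come? The saddle point has C3-C7 with a bond order of 0.51 at the transition state and C4-C10 with a bond order of 0.33. C3-C7 stands at 53% of its change in bond order, and C4-C10 stands at 35% of its change in bond order. On average the two forming bonds stand at 44% of their change in bond order. The blind forecast that the transition state would be central holds: the transition state is central.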